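`CS[CH:7]=[C:5]=O.COC(=O)OC[CH:2]=[O:6]>>COC(=O)OC[C@@H:2]1[C@H:7](SC)[C:5](=O)[O:6]1`

`O=[C:5]=[CH:7]F.COC(=O)OC[CH:2]=[O:6]>>COC(=O)OC[C@@H:2]1[C@H:7](F)[C:5](=O)[O:6]1`

One class holds both reactions shown: taken from left to right as drawn, either one is a [2+2] cycloaddition of a ketene with a carbonyl compound to a beta-lactone.

One swap separates these two: the methylthio member has a methylthio group on C7, and the fluoro member has a fluoro group there. Left-hand side of each member: two separate molecules, a ketene and an aldehyde. In the ketene, C7 is doubly bonded to C5, and C5 carries the ketene oxygen. In the aldehyde, C2 is doubly bonded to O6, and C2 bears a methylene linked through oxygen to a methyl carbonate. Right-hand side of each member: one molecule with a four-membered ring. Its ring atoms, in order, are C2, C7, C5 and O6. For both members, C7-C2 forms and C5-O6 forms. C7-C5 drops to a single bond, and C2-O6 drops to a single bond. C2 and C7 are drawn as stereocentres in the product. Now the changed group: it sits directly on C7 on both sides, an atom whose bonds change. In the methylthio member, sulfur is the atom bound to C7, and the methyl is on sulfur. In the fluoro member, fluorine itself is bound to C7. On the left, C7 is the ketene carbon bonded to C5; on the right, C7 is a ring carbon between C2 and C5.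

For both members the reaction energy is taken between the separate, relaxed molecules of the two sides, right-hand side less left-hand side; two reaction energies within 1.0 kcal/mol of each other are too close to call; otherwise the more negative one is named as the lower; the same structures, those optimised at B3LYP-D3(BJ)/def2-SVP, are used at both levels; what is compared throughout is the electronic reaction energy in the gas phase.

At B3LYP/def2-SVP, -25.1 kcal/mol is computed as the reaction energy of the methylthio member, -41.1 kcal/mol as that of the fluoro member, so that the fluoro member lies 16.0 kcal/mol lower.

The methylthio member has a reaction energy of -32.9 kcal/mol at B3LYP-D3(BJ)/def2-SVP, the fluoro member one of -44.8 kcal/mol, so that the fluoro member lies 11.9 kcal/mol lower.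

The fluoro member's reaction energy less the methylthio member's equals the energy of an exchange on paper, in which the fluoro member's reaction runs forwards and the methylthio member's backwards.

The methylthio member's reaction energy shifts by -7.8 kcal/mol between B3LYP/def2-SVP and B3LYP-D3(BJ)/def2-SVP; the fluoro member's shifts by -3.7 kcal/mol; that takes the difference from -16.0 kcal/mol to -11.9 kcal/mol: a change of 4.1 kcal/mol.

The count for this class covers 461 pairs built from 357 reactions: by size, reaction energies shift by 5.4 kcal/mol in the median and differences change by 0.9 kcal/mol; eight in ten differences change by no more than 1.5 kcal/mol; for the 396 pairs that can be ranked at B3LYP/def2-SVP, the ranking at B3LYP-D3(BJ)/def2-SVP is the same in 379, reversed in none and too close to call in 17; this pair is part of that count.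

In the case of one more pair from this class, estimate the difference at B3LYP-D3(BJ)/def2-SVP by the one at B3LYP/def2-SVP; eight times out of ten the two lie within 1.5 kcal/mol; in 379 of the 396 ranked pairs the lower member stays the same; single reaction energies are shifted at least twice as much, 5.4 kcal/mol against 0.9 kcal/mol in the median; whether either level is right in itself, these counts do not say.

Held against that rule, this pair's difference changes by 4.1 kcal/mol, outside the rule's 1.5 kcal/mol; the fluoro member stays the lower member, at B3LYP/def2-SVP and at B3LYP-D3(BJ)/def2-SVP.

How often such an estimate holds was counted on some computed cases of the class; for further cases it may hold less often.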